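Let us begin at the board with what the drawing gives us. On the left stands `O=[C:5]=[CH:8]F`: its central carbon C5 carries the terminal oxygen and is doubly bonded to C8, and C8 bears a fluorine and a hydrogen. Its partner is `[O:6]=[CH:9]C1CC1`, where the carbonyl carbon C9 carries a hydrogen and a cyclopropyl ring and is doubly bonded to O6. The fluorine stands directly on one reacting carbon, and the three-membered ring stands directly on another.

On the right stands `O=[C:5]1[O:6][C@@H:9](C2CC2)[C@H:8]1F`. Two bonds form: C8-C9 is a new bond, and C5-O6 is a new bond. C8-C5 drops to a single bond, and C9-O6 drops to a single bond. The atoms C5, C8, C9 and O6 now make a ring of four, with the fluorine on C8 and the cyclopropyl ring on C9. The oxygen outside that ring remains on C5 as a carbonyl group.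

So we have two questions about the climb from left to right. How high is the barrier, and how far does that number differ from one level to the next? And what becomes of the reaction energy?

The saddle point and the minima on both sides were optimised at B3LYP-D3(BJ)/def2-SVP, and every other level here is a single point on those geometries. The level is B3LYP-D3(BJ)/def2-SVP in the gas phase and the energies are given in electronic energy, unless something else is named; a barrier is counted from the separated molecules.

Let us take the shifts before any barrier. Set against B3LYP-D3(BJ)/def2-SVP, B3LYP/6-31G(d)//B3LYP-D3(BJ)/def2-SVP raises the barrier, counted from the separated molecules, by 3.2 kcal/mol, both in electronic energy in the gas phase. We write the next name on the board. Set against B3LYP-D3(BJ)/def2-SVP, M06-2X/6-31G(d)//B3LYP-D3(BJ)/def2-SVP raises the barrier, counted from the separated molecules, by 2.4 kcal/mol, both in electronic energy in the gas phase. Keeping that name, we change only the basis set. Set against B3LYP-D3(BJ)/def2-SVP, M06-2X/6-311+G(d,p)//B3LYP-D3(BJ)/def2-SVP raises the barrier, counted from the separated molecules, by 4.9 kcal/mol, both in electronic energy in the gas phase. The last entry on our list is a third name with its own basis set. Set against B3LYP-D3(BJ)/def2-SVP, PBE0-D3(BJ)/def2-TZVP//B3LYP-D3(BJ)/def2-SVP moves the barrier, counted from the separated molecules, by 0.8 kcal/mol, which counts as about the same, both in electronic energy in the gas phase.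

Now the barriers themselves, in the same order, with the geometry's own level at the head of the column. The calculation gives a barrier of 12.7 kcal/mol in electronic energy above the separated molecules at B3LYP-D3(BJ)/def2-SVP in the gas phase. For the first single point we write down a barrier of 15.8 kcal/mol in electronic energy above the separated molecules at B3LYP/6-31G(d)//B3LYP-D3(BJ)/def2-SVP in the gas phase. The next line on the board holds a barrier of 15.0 kcal/mol in electronic energy above the separated molecules at M06-2X/6-31G(d)//B3LYP-D3(BJ)/def2-SVP in the gas phase. Then comes a barrier of 17.6 kcal/mol in electronic energy above the separated molecules at M06-2X/6-311+G(d,p)//B3LYP-D3(BJ)/def2-SVP in the gas phase. The column closes with a barrier of 11.8 kcal/mol in electronic energy above the separated molecules at PBE0-D3(BJ)/def2-TZVP//B3LYP-D3(BJ)/def2-SVP in the gas phase.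

We turn to the two ends of the reaction and start a second column. At its head we write a -41.6 kcal/mol reaction energy in electronic energy between the separate, relaxed molecules of the two sides at B3LYP-D3(BJ)/def2-SVP in the gas phase. Beneath it goes a -37.9 kcal/mol reaction energy in electronic energy between the separate, relaxed molecules of the two sides at B3LYP/6-31G(d)//B3LYP-D3(BJ)/def2-SVP in the gas phase. The third line carries a -46.8 kcal/mol reaction energy in electronic energy between the separate, relaxed molecules of the two sides at M06-2X/6-31G(d)//B3LYP-D3(BJ)/def2-SVP in the gas phase. Next we enter a -41.2 kcal/mol reaction energy in electronic energy between the separate, relaxed molecules of the two sides at M06-2X/6-311+G(d,p)//B3LYP-D3(BJ)/def2-SVP in the gas phase. The final line reads across to a -45.0 kcal/mol reaction energy in electronic energy between the separate, relaxed molecules of the two sides at PBE0-D3(BJ)/def2-TZVP//B3LYP-D3(BJ)/def2-SVP in the gas phase.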